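`COc1cccc([Si:8](C)(C)[CH2:5][C:3]#[N:4])c1`

Let us start with what is on the board. Si8 carries two methyl groups, a methoxyphenyl ring and the methylene carbon C5. C5 is bonded to C3, the carbon of the cyano group, and N4 is the nitrogen at the end of that group. The step as drawn is `COc1cccc([Si:8](C)(C)[CH2:5][C:3]#[N:4])c1>>COc1cccc([Si:8](C)(C)[N:4]=[C:3]=[CH2:5])c1`. Reading across the arrow, we see Si8-N4 form and Si8-C5 break. C5-C3 rises to a double bond, and C3-N4 drops to a double bond. On the right of the arrow, C5, C3 and N4 form a chain of cumulated double bonds, with Si8 on N4. The two methyl groups and the ring stay on Si8 on both sides of the arrow. The step drawn here, read from left to right, is a 1,3 shift of silicon from carbon to nitrogen in alpha-silyl nitriles.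

What would one expect from these structures alone? The forecaster reasoned that silicon would expand its coordination. It pictured silicon binding the nitrogen lone pair while still attached to C5. The forecaster concluded that the new bond to N4 would develop before the old bond to C5 weakened seriously. The forecaster argued that the product should lie somewhat above the reactant, and it inferred that this would push the transition state toward the product side. The forecaster expected one concerted motion through one saddle point, with no intermediate on the way. The forecaster judged that the cyclic transition state would carry the cost of the step, and it put a figure on the barrier.

Now we walk the path from the reactant end. For the energies, the level is B3LYP-D3(BJ)/def2-SVP in the gas phase, the energies are given in electronic energy and a barrier is counted from the minimum at the reactant end of the path, unless something else is named. For the bonds, the bond orders are of Wiberg's kind, in the IAO basis.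

We put a finger on Si8 and watch its bonds to C5 and N4. 25% into the stretch of the path in which the bonds change, the electronic energy at B3LYP-D3(BJ)/def2-SVP in the gas phase stands at 45.6 kcal/mol above the minimum at the reactant end of the path; Si8-N4 is 2.54 Å long (bond order 0.07), Si8-C5 is 2.24 Å long (0.49).

Do Si8-C5 and Si8-N4 change together, or one after the other? The blind forecast that Si8-N4 would change before Si8-C5 along the path does not hold: along the path Si8-C5 changes before Si8-N4. Si8-C5 reaches half of its change at 29% of the stretch of the path in which the bonds change, and Si8-N4 reaches half of its change at 53% of that stretch.

Where does the transition state lie? The transition state lies at 41% of that stretch. The blind forecast that the transition state would be late does not hold: the two forming and breaking bonds have made 49% of their change in bond order at the transition state, on average: by that measure (under 40% early, over 60% late) it is central; where it lies on the way, in per cent of the stretch, is another measure.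

How high does the saddle point stand? The calculation gives a barrier of 52.6 kcal/mol at ωB97M-V/def2-TZVP//B3LYP-D3(BJ)/def2-SVP in the gas phase, in electronic energy, above the minimum at the reactant end of the path. Alongside it stands a barrier of 54.9 kcal/mol at B3LYP-D3(BJ)/def2-SVP in the gas phase, in electronic energy, above the minimum at the reactant end of the path. The blind forecast of 35.0 kcal/mol for the barrier in electronic energy above the minimum at the reactant end of the path at B3LYP-D3(BJ)/def2-SVP in the gas phase proved 19.9 kcal/mol too low.

In how many stages does the path run? The blind forecast that the path would run in one stage holds: the path runs in one stage.

On the other side of the saddle point we return to Si8-N4 and Si8-C5. 74% into the stretch of the path in which the bonds change, the electronic energy at B3LYP-D3(BJ)/def2-SVP in the gas phase stands at 29.0 kcal/mol above the minimum at the reactant end of the path; Si8-N4 is 1.86 Å long (bond order 0.65), Si8-C5 is 3.02 Å long (0.04). The path goes on beyond the point at 74% of that stretch: the energy there is still 21.1 kcal/mol above the minimum at the product end of the path. For the step we have a reaction energy of 7.9 kcal/mol at B3LYP-D3(BJ)/def2-SVP in the gas phase, in electronic energy, between the minima at the two ends of the path.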